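`C[C:1]1=[CH:8][CH:13]=[C:5]([N+](=O)[O-])[CH2:4][CH2:12]1.[CH2:3]=[CH2:7]`

Today you have two bonds to make and two to break: H4-C3 and H12-C7 have to form, H4-C4 and C12-H12 have to break. Here is the reaction as drawn, with the reacting atoms labelled: `C[C:1]1=[CH:8][CH:13]=[C:5]([N+](=O)[O-])[CH2:4][CH2:12]1.[CH2:3]=[CH2:7]>>C[c:1]1[cH:8][cH:13][c:5]([N+](=O)[O-])[cH:4][cH:12]1.[CH3:3][CH3:7]`. The step drawn here, read from left to right, is a transfer of two hydrogens from a dihydroarene to an alkene, drawn as one step.

Read the left side with me. The six-membered ring carries a methyl group on C1 and a nitro group on C5. C1 and C8 are joined by a double bond, and so are C13 and C5. C4 and C12 are the two saturated ring carbons, neighbours in the ring, with H4 on C4 and H12 on C12. The partner, `[CH2:3]=[CH2:7]`, is ethene, with C3 and C7 joined by a double bond. On the right you find `C[c:1]1[cH:8][cH:13][c:5]([N+](=O)[O-])[cH:4][cH:12]1`, the same ring with its methyl and nitro groups, and `[CH3:3][CH3:7]`, ethane, in which the former H4 is bonded to C3 and the former H12 to C7.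

We will walk from the reactant end toward the product end, and you can put your questions as we go. A word on conventions comes first. Here the level is B3LYP-D3(BJ)/def2-SVP in the gas phase, energies are told in electronic energy and a barrier is measured from the complex of the two partners, save where something else is named. The bond orders are of Wiberg's kind, in the IAO basis.

Now the path itself. Where does the transition state lie? 52% of the stretch of the path in which the bonds change lies before the transition state. Stay at that place and look at the two hydrogens, H4 between C4 and C3, H12 between C12 and C7. Once 52% of the stretch of the path in which the bonds change lies behind, the electronic energy at B3LYP-D3(BJ)/def2-SVP in the gas phase has come to 27.5 kcal/mol above the complex of the two partners; H4-C3 measures 1.46 Å (bond order 0.37), H12-C7 measures 1.45 Å (0.40), H4-C4 measures 1.28 Å (0.56), C12-H12 measures 1.32 Å (0.52). In the calculation the climb comes to a barrier of 27.5 kcal/mol at B3LYP-D3(BJ)/def2-SVP in the gas phase, in electronic energy, above the complex of the two partners. Beside it stands a barrier of 36.7 kcal/mol at ωB97M-V/def2-TZVP//B3LYP-D3(BJ)/def2-SVP in the gas phase, in electronic energy, above the complex of the two partners.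

How far have the four bonds come by then, counted in bond order? At the transition state the four forming and breaking bonds stand, on average, at 41% of their change in bond order; under 40% counts as early and over 60% as late, so it is central; the per cent of the stretch measures something else, the place on the way. Do the new bonds H4-C3 and H12-C7, and the old bonds H4-C4 and C12-H12, change together or one after the other? Along the path H12-C7 and H4-C3 change together, and along the path C12-H12 and H4-C4 change together. And how do these pairs stand at the transition state itself? H12-C7 and H4-C3 are about equally far along at the transition state, and at the transition state, C12-H12 and H4-C4 are about equally far along. The path runs in one stage.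

Now look again at H4-C4 and C12-H12, and at H4-C3 and H12-C7 beside them. Once 95% of the stretch of the path in which the bonds change lies behind, the electronic energy at B3LYP-D3(BJ)/def2-SVP in the gas phase has come to 15.7 kcal/mol below the complex of the two partners; H4-C3 measures 1.09 Å (bond order 0.90), H12-C7 measures 1.09 Å (0.91), H4-C4 measures 1.82 Å (0.06), C12-H12 measures 1.84 Å (0.05). From the point at 95% of that stretch the energy has 22.2 kcal/mol yet to fall to the minimum at the product end of the path. The calculation gives a reaction energy of -37.9 kcal/mol at B3LYP-D3(BJ)/def2-SVP in the gas phase, in electronic energy, between the minima at the two ends of the path.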